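Start with what is drawn, and you will see most of the question already: `CC[N:5]=[N+:1]=[N-:2].C=CC(=O)[CH:6]=[CH2:9]>>C=CC(=O)[C@H:6]1[N:5](CC)[N:1]=[N:2][CH2:9]1`. Look at the azide side. N5 carries the ethyl group, N1 stands in the middle of the chain, and N2 is its bare end. Now look at the ketone side. C6 carries the carbonyl group, a second vinyl group sits on the other side of that carbonyl, and C9 is a plain methylene end.

The step drawn here, read from left to right, is a 1,3-dipolar cycloaddition of an azide to an alkene.

Which bonds must form? N5-C6 and N2-C9 are the two new bonds, and they close a ring of five atoms. C6-C9 drops to a single bond, and N5-N1 drops to a single bond.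

What would you expect from these structures alone? The forecaster reasoned that the carbonyl group should ease the step by taking up charge from the azide. It expected the bending of the azide unit to cost energy in return. The forecaster argued that trading two pi bonds for two sigma bonds should release energy. It expected the lost conjugation at the carbonyl group and the neighbouring substituents on the ring to temper that release.

So how high is the barrier? One convention comes first: unless something else is named, barriers are counted from the separated molecules and given in electronic energy, in the gas phase, at ωB97M-V/def2-TZVP//B3LYP-D3(BJ)/def2-SVP. The calculation finds a barrier of 16.3 kcal/mol above the separated molecules, in electronic energy at ωB97M-V/def2-TZVP//B3LYP-D3(BJ)/def2-SVP in the gas phase. On the height of this climb: the blind forecast of 19.0 kcal/mol for the barrier in electronic energy above the separated molecules at ωB97M-V/def2-TZVP//B3LYP-D3(BJ)/def2-SVP in the gas phase lies 2.7 kcal/mol over the calculated value.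

Now walk through the kinds of energy. Zero-point energy comes next, with a barrier of 17.6 kcal/mol above the separated molecules, in electronic energy with zero-point energy at ωB97M-V/def2-TZVP//B3LYP-D3(BJ)/def2-SVP in the gas phase. Enthalpy is the following stop, and there you read a barrier of 16.9 kcal/mol above the separated molecules, in enthalpy at ωB97M-V/def2-TZVP//B3LYP-D3(BJ)/def2-SVP in the gas phase. Free energy brings a barrier of 30.2 kcal/mol above the separated molecules, in free energy (harmonic, 1 atm) at ωB97M-V/def2-TZVP//B3LYP-D3(BJ)/def2-SVP in the gas phase.

What does the treatment of low modes after Grimme do? It gives each vibration an entropy between that of a harmonic oscillator and that of a free rotor, closer to the rotor the softer the vibration. That treatment yields a barrier of 30.7 kcal/mol above the separated molecules, in free energy (low modes after Grimme, 1 atm) at ωB97M-V/def2-TZVP//B3LYP-D3(BJ)/def2-SVP in the gas phase. Change the standard state and you meet a barrier of 28.3 kcal/mol above the separated molecules, in free energy (harmonic, 1 M) at ωB97M-V/def2-TZVP//B3LYP-D3(BJ)/def2-SVP in the gas phase. With both changes in place, you have a barrier of 28.8 kcal/mol above the separated molecules, in free energy (low modes after Grimme, 1 M) at ωB97M-V/def2-TZVP//B3LYP-D3(BJ)/def2-SVP in the gas phase.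

From where do you count? Take the other zero, and the saddle point stands at a barrier of 20.4 kcal/mol above the complex of the two partners, in electronic energy at ωB97M-V/def2-TZVP//B3LYP-D3(BJ)/def2-SVP in the gas phase. From that same zero you also find a barrier of 24.6 kcal/mol above the complex of the two partners, in free energy (harmonic, 1 atm) at ωB97M-V/def2-TZVP//B3LYP-D3(BJ)/def2-SVP in the gas phase.

Where does the step lead? The step has a reaction energy that comes to -27.0 kcal/mol between the minima at the two ends of the path, in electronic energy at ωB97M-V/def2-TZVP//B3LYP-D3(BJ)/def2-SVP in the gas phase. The optimised path also shows a reaction energy that comes to -21.2 kcal/mol between the minima at the two ends of the path, in electronic energy at B3LYP-D3(BJ)/def2-SVP in the gas phase. The two sides give a reaction energy that comes to -31.1 kcal/mol between the separate, relaxed molecules of the two sides, in electronic energy at ωB97M-V/def2-TZVP//B3LYP-D3(BJ)/def2-SVP in the gas phase. The blind forecast of -29.0 kcal/mol for the reaction energy in electronic energy between the separate, relaxed molecules of the two sides at ωB97M-V/def2-TZVP//B3LYP-D3(BJ)/def2-SVP in the gas phase lies 2.1 kcal/mol over the calculated value.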